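Which bonds have to be made and broken in `COC(=O)[C:4]1([O:2][C:5](SC)=[S:7])CC[CH2:9]1>>COC(=O)[C:4]1=[CH:9]CC1.CS[C:5](=[O:2])[SH:7]`? H9-S7 forms, while H9-C9 and C4-O2 break. O2-C5 and C9-C4 each rise to a double bond, and C5-S7 drops to a single bond. C4 belongs to a four-membered carbon ring and carries the ester group and O2; C9, its neighbour in that ring, carries H9. H9 has to reach S7, the sulfur on C5. As drawn, from left to right, this step is a Chugaev elimination.

What has to be known next is what the top of the path looks like. The saddle point and the minima on both sides were optimised at B3LYP-D3(BJ)/def2-SVP; every other level here is a single point on those structures. At the saddle point the reacting atoms form a ring of six atoms.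

Three questions stay open. How high is the barrier? What is the reaction energy? How far do both numbers differ from level to level?

The setting, unless another is named: electronic energy, B3LYP-D3(BJ)/def2-SVP, the gas phase, with a barrier measured from the reactant at its lowest located minimum. The calculation arrives at a barrier of 36.0 kcal/mol above the reactant at its lowest located minimum, in electronic energy at B3LYP-D3(BJ)/def2-SVP in the gas phase. Beside that barrier stands a reaction energy of 17.9 kcal/mol between the separate, relaxed molecules of the two sides, in electronic energy at B3LYP-D3(BJ)/def2-SVP in the gas phase.

Is that number tied to one level? Which barrier comes with B3LYP/def2-SVP, the level that shares the basis set? It returns a barrier of 36.0 kcal/mol above the reactant at its lowest located minimum, in electronic energy at B3LYP/def2-SVP//B3LYP-D3(BJ)/def2-SVP in the gas phase. Its reaction energy needs its own check, and the calculation has a reaction energy of 9.0 kcal/mol between the separate, relaxed molecules of the two sides, in electronic energy at B3LYP/def2-SVP//B3LYP-D3(BJ)/def2-SVP in the gas phase. From B3LYP-D3(BJ)/def2-SVP to B3LYP/def2-SVP//B3LYP-D3(BJ)/def2-SVP the barrier, counted from the reactant at its lowest located minimum, moves by 0.0 kcal/mol: the two values count as about the same; both barriers are in electronic energy in the gas phase.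

What of PBE0-D3(BJ)/def2-TZVP, where functional and basis set both differ? Here the structures yield a barrier of 38.1 kcal/mol above the reactant at its lowest located minimum, in electronic energy at PBE0-D3(BJ)/def2-TZVP//B3LYP-D3(BJ)/def2-SVP in the gas phase. A sceptic checks the other end of the step as well: a reaction energy of 15.7 kcal/mol between the separate, relaxed molecules of the two sides, in electronic energy at PBE0-D3(BJ)/def2-TZVP//B3LYP-D3(BJ)/def2-SVP in the gas phase. With B3LYP-D3(BJ)/def2-SVP as the reference, PBE0-D3(BJ)/def2-TZVP//B3LYP-D3(BJ)/def2-SVP gives a barrier, counted from the reactant at its lowest located minimum, that is 2.1 kcal/mol higher, in electronic energy in the gas phase.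

The same question goes to ωB97X-D/def2-TZVP. That single point brings a barrier of 41.3 kcal/mol above the reactant at its lowest located minimum, in electronic energy at ωB97X-D/def2-TZVP//B3LYP-D3(BJ)/def2-SVP in the gas phase. For the products it brings a reaction energy of 12.8 kcal/mol between the separate, relaxed molecules of the two sides, in electronic energy at ωB97X-D/def2-TZVP//B3LYP-D3(BJ)/def2-SVP in the gas phase. With B3LYP-D3(BJ)/def2-SVP as the reference, ωB97X-D/def2-TZVP//B3LYP-D3(BJ)/def2-SVP gives a barrier, counted from the reactant at its lowest located minimum, that is 5.3 kcal/mol higher, in electronic energy in the gas phase.

One level remains, M06-2X/6-311+G(d,p). What barrier does it give? The calculation has a barrier of 45.0 kcal/mol above the reactant at its lowest located minimum, in electronic energy at M06-2X/6-311+G(d,p)//B3LYP-D3(BJ)/def2-SVP in the gas phase. What about the reaction energy there? Next to the barrier comes a reaction energy of 18.6 kcal/mol between the separate, relaxed molecules of the two sides, in electronic energy at M06-2X/6-311+G(d,p)//B3LYP-D3(BJ)/def2-SVP in the gas phase. The last thing to know is the shift. With B3LYP-D3(BJ)/def2-SVP as the reference, M06-2X/6-311+G(d,p)//B3LYP-D3(BJ)/def2-SVP gives a barrier, counted from the reactant at its lowest located minimum, that is 9.0 kcal/mol higher, in electronic energy in the gas phase.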